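`CCC(=O)[C:6]1=[CH:4][O:5][C:9]1(C)C>>CCC(=O)[C:6]([CH:4]=[O:5])=[C:9](C)C`

`C[C:9]1(C)[O:5][CH:4]=[C:6]1c1ccncc1>>C[C:9](C)=[C:6](c1ccncc1)[CH:4]=[O:5]`

One class holds both reactions shown: taken from left to right as drawn, either one is a four-electron ring opening of a 2H-oxete.

Both left-hand sides carry the same core, a four-membered ring of three carbon atoms and one oxygen atom with one carbon-carbon double bond. Around this ring the atoms stand in the sequence C6, C4, O5, C9; C4 bears a hydrogen and C9 bears two methyl groups. On both right-hand sides that ring is gone: C4 is now the carbon of an aldehyde group attached to C6, and C6 is one end of an alkene whose other end is C9, the carbon with the two methyl groups. The single bond O5-C9 is lost. C4-C6 drops to a single bond. O5-C4 rises to a double bond, and C6-C9 rises to a double bond. The one group that is changed stands on C6. In the propanoyl member it is a propanoyl group, bonded through its carbonyl carbon. In the 4-pyridyl member it is a 4-pyridyl ring, bonded through the ring carbon across from the nitrogen. On each side of both reactions this group stands directly on C6, an atom whose bonds change, and it is one bond away from C4 and from C9.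

One definition serves both members: right-hand side less left-hand side, taken between the reactant and the product, each at its lowest located minimum; the reaction energies compared are electronic ones, for the gas phase; the structures of reactants and products were optimised once, at B3LYP-D3(BJ)/def2-SVP, and both levels use them; reaction energies are ranked with their signs, the more negative being the lower, and not ranked at 1.0 kcal/mol or less apart. The propanoyl member's reaction energy at B3LYP-D3(BJ)/def2-SVP amounts to -16.0 kcal/mol, the 4-pyridyl member's to -18.3 kcal/mol: the 4-pyridyl member is lower in reaction energy by 2.3 kcal/mol. At B3LYP-D3(BJ)/def2-TZVP the propanoyl member shows a reaction energy of -16.6 kcal/mol, the 4-pyridyl member one of -19.3 kcal/mol; the two differ by 2.7 kcal/mol, with the 4-pyridyl member the lower. Subtracting the propanoyl member's reaction energy from the 4-pyridyl member's gives the energy of a formal exchange: the 4-pyridyl member's reaction forwards, the propanoyl member's backwards. The shifts from B3LYP-D3(BJ)/def2-SVP to B3LYP-D3(BJ)/def2-TZVP are -0.6 kcal/mol (the propanoyl member) and -1.0 kcal/mol (the 4-pyridyl member); the difference reads -2.3 kcal/mol at B3LYP-D3(BJ)/def2-SVP and -2.7 kcal/mol at B3LYP-D3(BJ)/def2-TZVP and so changes by 0.4 kcal/mol. For 368 pairs from 264 reactions of the class, one reaction energy shifts by 0.9 kcal/mol and a pair's difference by 0.6 kcal/mol (median sizes); in eight pairs out of ten the difference changes by 1.2 kcal/mol at most; for the 303 pairs that can be ranked at B3LYP-D3(BJ)/def2-SVP, the ranking at B3LYP-D3(BJ)/def2-TZVP is the same in 286, reversed in none and too close to call in 17; this pair is part of that count. If the pair is a new one of this class, take the difference at B3LYP-D3(BJ)/def2-TZVP to be its value at B3LYP-D3(BJ)/def2-SVP: within 1.2 kcal/mol of that value eight times out of ten; of the 303 ranked pairs the ranking survives in 286; for a single reaction energy the median shift is 0.9 kcal/mol, above the difference's 0.6 kcal/mol yet under two times that; the 1.2 kcal/mol reflects how the differences scatter, not how accurate either level is. For this pair the rule is off by 0.4 kcal/mol, a miss within the 1.2 kcal/mol that covers eight pairs in ten; at B3LYP-D3(BJ)/def2-SVP as at B3LYP-D3(BJ)/def2-TZVP, the lower reaction energy belongs to the 4-pyridyl member.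

How often such an estimate holds was counted on some computed cases of the class; for further cases it may hold less often.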